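How far along its path does the saddle point of this step lie, and where does that place the step among the others of its class? At the reactant end of the path, before any bond has started to change, the molecule is the left-hand structure of `CO[B:4](OC)[CH2:3]/[CH:2]=[CH:7]/c1ccncc1>>CO[B:4](OC)[C@H:7](c1ccncc1)[CH:2]=[CH2:3]`. As drawn, from left to right, this step is a 1,3-borotropic shift of an allylboron compound.

In the reactant, boron B4 carries two methoxy groups and one carbon, the methylene carbon C3. C3 is joined to C2, and C2 is joined by a double bond to C7. That double bond is drawn trans. C7 bears one hydrogen and a pyridine ring, attached through the ring carbon opposite the ring nitrogen. C2 bears one hydrogen, and C3 bears two. The pyridine ring has six ring atoms, one of them nitrogen, and it carries no other group. No atom in the molecule has a formal charge.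

The chain B4, C3, C2, C7 holds every atom whose bonds change. The new bond B4-C7 forms. B4-C3 breaks. C3-C2 rises to a double bond, and C2-C7 drops to a single bond. One bond to boron forms and one bond to boron breaks, so boron has three neighbours at both ends of the path. The hydrogens stay on their carbons: two on C3, one on C2, one on C7. The methoxy groups stay on B4, and the pyridine ring stays on C7.

In the product, B4 carries the same two methoxy groups, and its one carbon is C7. C7 bears four different groups: boron, the pyridine ring, one hydrogen and C2. C2 and C3 make up a vinyl group, with its methylene end at C3. C7 is a stereocentre, and the product is drawn as one of its two mirror forms. In the reactant the pyridine ring stands directly on the double bond. In the product the ring stands on the saturated carbon C7, one atom removed from the double bond. The two end structures are isomers, and the path runs between them.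

Counted from the minimum at the reactant end of the path, the energies are electronic, at B3LYP-D3(BJ)/def2-SVP in the gas phase; how far a bond has come is measured by the share made of its change in Wiberg bond order from end to end of the path. The step has a barrier of 42.3 kcal/mol and a reaction energy of +5.1 kcal/mol. At the saddle point B4-C7 measures 1.90 Å (bond order 0.46) and B4-C3 measures 1.99 Å (bond order 0.40). On the mean the two forming and breaking bonds have come 54% of their way at the saddle point; the 52 steps of its class computed alike show a median of 54%, eight of ten between 51% and 58%: this step lies inside that span. These steps split at their median reaction energy, +5.4 kcal/mol: the less uphill half has its saddle points at a median of 53%, the other half at 54%: within a point of each other: in this class the two halves do not part; this step is of the less uphill half. Over 116 classes computed alike the classes' saddle points lie at a median of 27% in the most downhill third of the classes, by their median reaction energies (-107.7 kcal/mol to -31.9 kcal/mol), of 40% in the middle third and of 51% in the third at the uphill end (-6.0 kcal/mol to +37.8 kcal/mol); this step's class, at +5.4 kcal/mol, stands in the last third; for related steps textbooks know this direction, the more downhill the earlier the saddle point, as the Hammond postulate. Eight of ten or more of the steps of this step's class keep within 4 points of its median; allow for as much on a next step of the class.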